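Student: When somebody quotes "the barrier" of this cycloaddition, which number is meant?

Tutor: Let us look at the molecules before any number. The azide `CC(C)[N:7]=[N+:3]=[N-:9]` carries an isopropyl group on N7; N3 is the middle nitrogen with the formal positive charge, and N9 is the free end with the formal negative charge. The alkyne `C[C:8]#[C:1]Br` has a methyl group on C8 and a bromine atom on C1. In the product `C[c:8]1[c:1](Br)[n:9][n:3][n:7]1C(C)C` a five-membered ring has closed. N7-C8 forms, and N9-C1 forms as well, so the isopropyl and the methyl group end up on neighbouring ring atoms, and the bromine sits next to N9. C8-C1, drawn as a triple bond in the alkyne, is a ring bond in the product.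

How high does this saddle point lie, and how does the answer depend on what is counted? A convention comes before any value: barriers are counted from the separated molecules; unless something else is named they are given in electronic energy, in the gas phase, at ωB97M-V/def2-TZVP//B3LYP-D3(BJ)/def2-SVP. Under that convention the calculation finds a barrier of 21.1 kcal/mol in electronic energy above the separated molecules at ωB97M-V/def2-TZVP//B3LYP-D3(BJ)/def2-SVP in the gas phase.

Now we go through the kinds of energy in turn. Zero-point energy is the vibrational energy that a molecule keeps even in its lowest vibrational state. With it included, the same saddle point shows a barrier of 21.9 kcal/mol in electronic energy with zero-point energy above the separated molecules at ωB97M-V/def2-TZVP//B3LYP-D3(BJ)/def2-SVP in the gas phase. The thermal terms then lead to a barrier of 21.5 kcal/mol in enthalpy above the separated molecules at ωB97M-V/def2-TZVP//B3LYP-D3(BJ)/def2-SVP in the gas phase. What happens on going to free energy? There the computed value is a barrier of 33.3 kcal/mol in free energy (harmonic, 1 atm) above the separated molecules at ωB97M-V/def2-TZVP//B3LYP-D3(BJ)/def2-SVP in the gas phase. As for the size of this change, going from electronic energy to free energy (harmonic, 1 atm) at B3LYP-D3(BJ)/def2-SVP in the gas phase raises the barrier, counted from the separated molecules, by 12.2 kcal/mol. Treating the low modes differently leaves us with a barrier of 34.0 kcal/mol in free energy (low modes after Grimme, 1 atm) above the separated molecules at ωB97M-V/def2-TZVP//B3LYP-D3(BJ)/def2-SVP in the gas phase. With the other standard state, the optimised structures yield a barrier of 32.1 kcal/mol in free energy (low modes after Grimme, 1 M) above the separated molecules at ωB97M-V/def2-TZVP//B3LYP-D3(BJ)/def2-SVP in the gas phase.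

Next, keep the geometries and change only the level of theory. Set side by side, the barrier in electronic energy above the separated molecules in the gas phase, always with the saddle point and the minima on both sides as optimised at B3LYP-D3(BJ)/def2-SVP, comes to 16.0 kcal/mol at B3LYP-D3(BJ)/def2-SVP, 14.6 kcal/mol at B3LYP-D3(BJ)/6-31G(d), 19.4 kcal/mol at B3LYP-D3(BJ)/def2-TZVP, 19.4 kcal/mol at M06-2X/6-31G(d) and 21.1 kcal/mol at ωB97M-V/def2-TZVP. Against the level of the geometry itself, in electronic energy in the gas phase, the change from B3LYP-D3(BJ)/def2-SVP to B3LYP-D3(BJ)/6-31G(d)//B3LYP-D3(BJ)/def2-SVP lowers the barrier, counted from the separated molecules, by 1.4 kcal/mol. With the other basis set, in electronic energy in the gas phase, the change from B3LYP-D3(BJ)/def2-SVP to B3LYP-D3(BJ)/def2-TZVP//B3LYP-D3(BJ)/def2-SVP raises the barrier, counted from the separated molecules, by 3.4 kcal/mol. For the other functional, in electronic energy in the gas phase, the change from B3LYP-D3(BJ)/def2-SVP to M06-2X/6-31G(d)//B3LYP-D3(BJ)/def2-SVP raises the barrier, counted from the separated molecules, by 3.3 kcal/mol.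

The medium remains. What does a continuum around the molecules do to the barrier? For acetonitrile, going from the gas phase to a conductor-like polarizable continuum model of acetonitrile at B3LYP-D3(BJ)/def2-SVP, in electronic energy, moves the barrier, counted from the separated molecules, by 0.7 kcal/mol, which counts as about the same, and going from the gas phase to the SMD (solvation model based on density) continuum model of acetonitrile at B3LYP-D3(BJ)/def2-SVP, in electronic energy, moves the barrier, counted from the separated molecules, by 0.4 kcal/mol, which counts as about the same. For toluene, going from the gas phase to a conductor-like polarizable continuum model of toluene at B3LYP-D3(BJ)/def2-SVP, in electronic energy, moves the barrier, counted from the separated molecules, by 0.5 kcal/mol, which counts as about the same, and going from the gas phase to the SMD (solvation model based on density) continuum model of toluene at B3LYP-D3(BJ)/def2-SVP, in electronic energy, moves the barrier, counted from the separated molecules, by 0.5 kcal/mol, which counts as about the same.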